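`C[N-:9][N+:7]#[C:6]C(F)(F)F.C[C:8]#[C:5]Br`

Two bonds have to be made: C6-C8 forms and N9-C5 forms. The first partner is `C[N-:9][N+:7]#[C:6]C(F)(F)F`, a chain of three reacting atoms in which C6 carries the trifluoromethyl group, N7 sits in the middle with a formal positive charge, and N9 carries a methyl group and a formal negative charge. The second partner is `C[C:8]#[C:5]Br`, an alkyne whose C8 bears a methyl group and whose C5 bears the bromine atom. The two ends of the chain, C6 and N9, meet the two alkyne carbons, so a five-membered ring closes, and the product is `C[n:9]1[n:7][c:6](C(F)(F)F)[c:8](C)[c:5]1Br`. In the drawn product the bromine stands on the carbon next to the methylated nitrogen, and the methyl group of the alkyne stands next to the carbon with the trifluoromethyl group. The reacting atoms C6, N7, N9, C5 and C8 form a ring of five atoms at the transition state.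

Several things are open. Does the path pass through an intermediate, or does it run through without a stop? Where on the path does the transition state lie? How far has each of the two new bonds come there? How high is the barrier?

Two conventions are needed for the answers. For the bonds, bond orders are Wiberg bond orders in the IAO basis and charges are IAO charges. For the energies, the level is B3LYP-D3(BJ)/def2-SVP in the gas phase and the energies are given in electronic energy, unless something else is named; a barrier is counted from the complex of the two partners.

As to the form of the path, the path runs in one stage. The position of the saddle point is the next thing to settle, and in the calculation the transition state lies at 20% of the stretch of the path in which the bonds change. In terms of bonding, judged by how far the bond changes have come, the transition state is early. For the two contacts that close the ring, the computed bond orders show that at the transition state, C6-C8 and N9-C5 are about equally far along.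

The height of the saddle point is a barrier in electronic energy above the complex of the two partners at B3LYP-D3(BJ)/def2-SVP in the gas phase that comes to 10.2 kcal/mol. A second treatment of the energy on the same geometry yields a barrier in electronic energy above the complex of the two partners at ωB97M-V/def2-TZVP//B3LYP-D3(BJ)/def2-SVP in the gas phase that comes to 13.2 kcal/mol.

The path can now be followed from the reactant end to the product end. What to look at beyond the saddle point are the two distances between the chain ends and the alkyne carbons, with the bond orders that belong to them: at 25% of the stretch of the path in which the bonds change the electronic energy at B3LYP-D3(BJ)/def2-SVP in the gas phase is 9.9 kcal/mol above the complex of the two partners, with C6-C8 at 2.32 Å (bond order 0.26), N9-C5 at 2.39 Å (0.22). The progress of each contact can be located separately. The calculation finds that C6-C8 reaches half of its change at 50% of the stretch of the path in which the bonds change, and that N9-C5 reaches half of its change at 55% of that stretch.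

What remains to inspect is the product end of the path, where the closed ring, its two new bonds and its energy can be read: at 99% of the stretch of the path in which the bonds change the electronic energy at B3LYP-D3(BJ)/def2-SVP in the gas phase is 86.9 kcal/mol below the complex of the two partners, with C6-C8 at 1.49 Å (bond order 1.21), N9-C5 at 1.44 Å (1.16).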